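The bonds to make and break, by atom label, come from this drawing: `C[C@:6]1(C2OCCO2)[CH2:5][O:3][C:2]1=O>>C[C:6](C1OCCO1)=[C:2]=O.[CH2:5]=[O:3]`. The step drawn here, read from left to right, is a [2+2] cycloreversion of a beta-lactone to a ketene and a carbonyl compound. C6-C5 breaks, and O3-C2 breaks. C6-C2 rises to a double bond. C5-O3 rises to a double bond. The reactant is a beta-lactone, with a four-membered ring of C2, O3, C5 and C6. C2 is the carbonyl carbon of the lactone, bonded to O3 and C6 and drawn double to its exocyclic oxygen. O3 is the ring oxygen, bonded to C2 and C5. C5 is a methylene carbon between O3 and C6. C6 is the stereocentre of the drawing and carries a methyl group and a dioxolane ring, attached through the ring carbon that lies between its two oxygens. One product is the ketene, in which C2 has two double bonds, one to C6 and one to its oxygen, and C6 has no stereocentre mark. The other product is formaldehyde, made up of C5, its two hydrogens and O3. One level serves throughout, B3LYP-D3(BJ)/def2-SVP, and the energies are electronic; the geometries are those optimised in the gas phase, and a solvent model enters by single-point energies on them; a barrier is counted from the reactant at its lowest located minimum. This step's barrier stands at 60.8 kcal/mol in a conductor-like polarizable continuum model of acetonitrile and at 61.5 kcal/mol in the SMD (solvation model based on density) continuum model of acetonitrile; that makes a shift of +0.7 kcal/mol. Across the 167 steps counted in this class, the barrier shifts by a median of +0.5 kcal/mol, in eight of ten steps by +0.3 kcal/mol to +0.8 kcal/mol; this step, itself counted, lies within that span. Turning to a further step of this class, to get the barrier in the SMD model of acetonitrile, add 0.5 kcal/mol to the one in the conductor-like model of acetonitrile; the margin on that is 0.3 kcal/mol (so far does the span reach from its median); that margin is on the change of model alone; the margin of this class is larger than half of its median shift (0.3 kcal/mol against 0.5 kcal/mol): in eight of ten counted steps the barrier shifts the same way, by +0.3 kcal/mol at one end and +0.8 kcal/mol at the other. Carried out on this step, the rule gives 60.8 kcal/mol plus 0.5 kcal/mol, that is 61.3 kcal/mol, beside 61.5 kcal/mol computed in the SMD model of acetonitrile, so that 0.2 kcal/mol lies between the two, inside the margin; without the 0.5 kcal/mol of the rule the gap is 0.7 kcal/mol.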